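What sits at the two ends of the chain? A fluorophenyl group at one end and a methyl-bearing alkene at the other: `C[C:2](=[CH2:1])[CH-:7][N+:3]#[C:5]c1cccc(F)c1>>C[C:2]1=[CH:7][N:3]=[C:5](c2cccc(F)c2)[CH2:1]1`.

The step drawn here, read from left to right, is a 1,5-electrocyclisation of a C-vinyl nitrile ylide.

Which groups stand on the reacting atoms? C5 bears the phenyl ring, its fluorine meta to the ring carbon joined to C5. C2 bears the methyl group. C1 is a methylene end with two hydrogens, and C7 bears one hydrogen.

What is each molecule? The reactant is an open chain, neutral overall, with a formal positive charge on N3 and a formal negative charge on C7. The product is a five-membered ring holding one nitrogen atom, and it carries no formal charge.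

Which bond is new on the product side? C5-C1 forms: the methylene end joins the carbon bearing the phenyl ring, and the chain closes on itself. No bond breaks outright.

Which bonds change their drawn order? C2-C1 drops to a single bond. C7-C2 rises to a double bond. C5-N3, triple in the reactant, is double in the product.

In this class one molecule becomes another; energies, geometries and harmonic frequencies alike come from B3LYP-D3(BJ)/def2-SVP, gas phase; the two reaction energies told here are taken between the reactant and the product, each at its lowest located minimum, as the product side's energy less the reactant side's; each species counts as an ideal gas at 1 atm, 298.15 K. The electronic reaction energy of this step, -43.0 kcal/mol, becomes -39.3 kcal/mol in free energy: the correction amounts to +3.7 kcal/mol. Of this correction +1.1 kcal/mol is zero-point energy and thermal enthalpy and +2.6 kcal/mol the entropy term.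

Over all 14,077 computed steps in which one molecule becomes another, whatever their class, none larger than 26 non-hydrogen atoms, the median of the corrections is 0.0 kcal/mol and four in five fall between -1.7 kcal/mol and +2.8 kcal/mol; for a step whose class is not counted, that gives: the electronic reaction energy as it stands, margin 2.8 kcal/mol. Narrowed to this class (99 counted steps) the median correction is +3.4 kcal/mol and four in five fall between +2.6 kcal/mol and +4.0 kcal/mol; this step's own correction lies inside that range. The class's rule gives a further step's reaction energy in free energy as its electronic reaction energy plus 3.4 kcal/mol, give or take 0.8 kcal/mol, that range's farthest reach from its median; a margin here is on the correction alone, not on the reaction energy's own accuracy.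

On this step the coarser rule adds nothing: -43.0 kcal/mol against -39.3 kcal/mol computed, 3.7 kcal/mol apart, outside the coarser rule's margin of 2.8 kcal/mol. The class's rule on this step: -43.0 kcal/mol plus 3.4 kcal/mol gives -39.6 kcal/mol, 0.3 kcal/mol from the computed -39.3 kcal/mol, inside the class's margin of 0.8 kcal/mol; the nearer estimate is the class's. This step's electronic reaction energy is better taken from ωB97M-V/def2-TZVP, which on the same geometries gives -50.4 kcal/mol.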